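Begin with the drawing, before anything is claimed about it: `FC(F)(F)c1cccc([N:4]=[N+:1]=[N-:3])c1.COC(=O)C[C:8]#[CH:2]>>COC(=O)C[c:8]1[n:4](-c2cccc(C(F)(F)F)c2)[n:1][n:3][cH:2]1`. What sits on the reacting atoms? N4 carries a benzene ring, and that ring bears the trifluoromethyl group. N1 stands in the middle of the azide chain, and N3 is its bare end. On the alkyne, C2 bears a hydrogen, while C8 carries a methylene group that leads on to the ester group.

Which bonds have to form? The labels leave two new bonds to account for: N4-C8 forms and N3-C2 forms. The product as drawn holds a five-membered ring of three nitrogens and two carbons, with the benzene ring on N4 and the ester side chain on C8.

The step drawn here, read from left to right, is a 1,3-dipolar cycloaddition of an azide to an alkyne.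

A drawing carries no energy, so a sceptic has to ask where any number comes from. The saddle point and the minima on both sides were optimised at B3LYP-D3(BJ)/def2-SVP, and each other level named here is a single point on those geometries. Two questions stay open. How high is the barrier at each level? And how far does each figure stand from the one at the geometry's own level?

Unless something else is named, barriers are counted from the separated molecules and given in electronic energy, in the gas phase, at B3LYP-D3(BJ)/def2-SVP. At the geometry's own level, the calculation finds a barrier that comes to 8.6 kcal/mol above the separated molecules, in electronic energy at B3LYP-D3(BJ)/def2-SVP in the gas phase. What remains once the dispersion term is left off? The answer is a barrier that comes to 19.5 kcal/mol above the separated molecules, in electronic energy at B3LYP/def2-SVP//B3LYP-D3(BJ)/def2-SVP in the gas phase. The next two levels change functional and basis set at once. The first of them yields a barrier that comes to 19.3 kcal/mol above the separated molecules, in electronic energy at M06-2X/def2-TZVP//B3LYP-D3(BJ)/def2-SVP in the gas phase. The second yields a barrier that comes to 16.0 kcal/mol above the separated molecules, in electronic energy at ωB97M-V/def2-TZVP//B3LYP-D3(BJ)/def2-SVP in the gas phase.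

The far end of the step needs the same scrutiny: how much energy separates the two sides at each level? The geometry's own level has a reaction energy that comes to -74.3 kcal/mol between the separate, relaxed molecules of the two sides, in electronic energy at B3LYP-D3(BJ)/def2-SVP in the gas phase. With the dispersion term left off, the figure is a reaction energy that comes to -63.8 kcal/mol between the separate, relaxed molecules of the two sides, in electronic energy at B3LYP/def2-SVP//B3LYP-D3(BJ)/def2-SVP in the gas phase. The next level brings a reaction energy that comes to -69.1 kcal/mol between the separate, relaxed molecules of the two sides, in electronic energy at M06-2X/def2-TZVP//B3LYP-D3(BJ)/def2-SVP in the gas phase. The last brings a reaction energy that comes to -73.8 kcal/mol between the separate, relaxed molecules of the two sides, in electronic energy at ωB97M-V/def2-TZVP//B3LYP-D3(BJ)/def2-SVP in the gas phase.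

That leaves the second question, taken in the same order and for the barrier alone. What is the dispersion term worth at the saddle point? Here, at B3LYP-D3(BJ)/def2-SVP, in electronic energy, the D3(BJ) dispersion term lowers the barrier, counted from the separated molecules, by 10.9 kcal/mol. And the change of level? For the first of the two remaining levels, in electronic energy in the gas phase, the change from B3LYP-D3(BJ)/def2-SVP to M06-2X/def2-TZVP//B3LYP-D3(BJ)/def2-SVP raises the barrier, counted from the separated molecules, by 10.7 kcal/mol. For the second, in electronic energy in the gas phase, the change from B3LYP-D3(BJ)/def2-SVP to ωB97M-V/def2-TZVP//B3LYP-D3(BJ)/def2-SVP raises the barrier, counted from the separated molecules, by 7.4 kcal/mol.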